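`[F:7][C:4][F:9].CC[C:6]#[C:5]CC(C)C`

Let us start with what sits on the board. C4 carries F7 and F9 and nothing else. Facing it is a triple bond between C5 and C6. C6 bears an ethyl group, and C5 bears an isobutyl group, a methylene leading on to a carbon with two methyl groups. The reaction as drawn is `[F:7][C:4][F:9].CC[C:6]#[C:5]CC(C)C>>CC[C:6]1=[C:5](CC(C)C)[C@:4]1([F:7])[F:9]`. On the right, C5 and C6 still hold their groups, C4 still holds F7 and F9, and the new bonds are C4-C6 and C4-C5.

The step drawn here, read from left to right, is an addition of a singlet carbene to an alkyne (a cyclopropene forms).

What would we look for from these structures alone? One would expect the fluorine atoms to donate into the empty orbital at C4 and lower its reactivity. The forecaster reasoned that the addition should therefore have a real barrier. The forecaster reasoned that the isobutyl group on C5 would push the first bonding to C6 and that C4-C5 would close later. The forecaster argued that a new ring and two new sigma bonds would release much energy and that the transition state should therefore sit early. It reasoned that the uneven bonding would make the path run in two stages, with bonding at C6 and then ring closure at C5.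

Now we follow the reaction along its path. Unless something else is named, an energy here is an electronic energy at B3LYP-D3(BJ)/def2-SVP in the gas phase, and a barrier is counted from the complex of the two partners. Bond orders are Wiberg bond orders in the IAO basis and charges are IAO charges.

We fix our eyes on C4 and its distances to C5 and C6: 3% into the stretch of the path in which the bonds change, the electronic energy at B3LYP-D3(BJ)/def2-SVP in the gas phase stands at 1.5 kcal/mol above the complex of the two partners; C4-C6 is 2.77 Å long (bond order 0.08), C4-C5 is 2.59 Å long (0.08).

Where does the transition state lie? The transition state comes at 40% of the stretch of the path in which the bonds change. The blind forecast that the transition state would be early holds: the two forming bonds have made 34% of their change in bond order at the transition state, on average: by that measure (under 40% early, over 60% late) it is early; where it lies on the way, in per cent of the stretch, is another measure.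

How high is the climb? The calculation gives a barrier in electronic energy above the complex of the two partners at ωB97M-V/def2-TZVP//B3LYP-D3(BJ)/def2-SVP in the gas phase that comes to 10.0 kcal/mol. Beside it stands a barrier in electronic energy above the complex of the two partners at B3LYP-D3(BJ)/def2-SVP in the gas phase that comes to 5.7 kcal/mol. The blind forecast of 9.0 kcal/mol for the barrier in electronic energy above the complex of the two partners at B3LYP-D3(BJ)/def2-SVP in the gas phase was 3.3 kcal/mol too high.

Do C4-C6 and C4-C5 change together or one after the other? C4-C6 reaches half of its change at 55% of the stretch of the path in which the bonds change, and C4-C5 reaches half of its change at 46% of that stretch. Concerning the sequence, the blind forecast that C4-C6 would change before C4-C5 along the path has the numbers leaning against it: they put C4-C5 ahead, though not by enough on every measure for a firm call. The forecast that the path would run in two stages does not hold: the path has a single stage.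

We return to C4 and its distances to C5 and C6: 49% into the stretch of the path in which the bonds change, the electronic energy at B3LYP-D3(BJ)/def2-SVP in the gas phase stands at 4.4 kcal/mol above the complex of the two partners; C4-C6 is 2.37 Å long (bond order 0.44), C4-C5 is 1.80 Å long (0.58). At 49% of that stretch the path is not yet at its end: the energy there lies 56.3 kcal/mol above the minimum at the product end of the path. For the step as drawn, the calculation finds a -51.9 kcal/mol reaction energy in electronic energy between the minima at the two ends of the path at B3LYP-D3(BJ)/def2-SVP in the gas phase.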